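In the reaction `CC(=O)[N-:7][N+:1](C)=[CH2:2].C=CC[CH:4]=[CH2:6]>>C=CC[C@H:4]1[N:7](C(C)=O)[N:1](C)[CH2:2][CH2:6]1`, an acetyl group sits on N7 and a methyl group on N1, the two nitrogens of the dipole. The step drawn here, read from left to right, is a 1,3-dipolar cycloaddition of an azomethine imine to an alkene. In `CC(=O)[N-:7][N+:1](C)=[CH2:2]`, the reacting chain runs N7, N1, C2: N7 carries the formal negative charge, N1 carries the formal positive charge, and C2 is a methylene end joined to N1 by a double bond. The partner `C=CC[CH:4]=[CH2:6]` is penta-1,4-diene, and its reacting double bond is C6-C4. C6 is a methylene end, and C4 bears one hydrogen and an allyl group. Two bonds form: C2-C6 joins the two methylene ends, and N7-C4 joins the acetyl-bearing nitrogen to the allyl-bearing carbon. C2-N1 drops to a single bond, and C6-C4 drops to a single bond. The product `C=CC[C@@H:4]1[CH2:6][CH2:2][N:1](C)[N:7]1C(C)=O` contains a new five-membered ring of N7, N1, C2, C6 and C4, in which both nitrogens are neutral and C2 and C6 are methylene groups. The geometries come from B3LYP-D3(BJ)/def2-SVP; the barriers, electronic energies in the gas phase, count from the separated molecules. From B3LYP-D3(BJ)/def2-SVP to B3LYP-D3(BJ)/def2-TZVP this step's barrier goes from 5.4 kcal/mol to 9.2 kcal/mol: by +3.8 kcal/mol. The moves of 339 steps computed alike in its class have the median +4.9 kcal/mol; eight of ten are found in the span from +3.8 kcal/mol to +6.1 kcal/mol: this step lies at the lower edge of that span. What carries over to a next step computed alike is the barrier at B3LYP-D3(BJ)/def2-SVP plus the class's median, with an allowance of 1.2 kcal/mol, as an estimate of the barrier at B3LYP-D3(BJ)/def2-TZVP: in the class itself that held for eight of ten or more of the steps. Left as they are, this step's two barriers are 3.8 kcal/mol apart; after the median is added the sum, 10.3 kcal/mol, stands 1.1 kcal/mol away, within the allowance. This step is itself among the 339 steps counted.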